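Exam question: starting from `CCC=[N+]=[N-]` and `CC1=CC1`, which bonds does each of the four ring-forming paths make, how far have those bonds come at each transition state, how high is each barrier, and can one path be named?

All four paths begin from the same two molecules. In `CC[CH:3]=[N+:1]=[N-:7]`, C3 carries the ethyl group and a hydrogen, N1 carries the formal positive charge, and N7 carries the formal negative one. In `C[C:9]1=[CH:2]C1`, a three-membered ring holds the double bond C9-C2, with a methyl group on C9 and a hydrogen on C2. On every path, C3 and N7 each take a new bond to one of these two ring carbons. C9-C2 drops to a single bond, and so does C3-N1. The methylene carbon of the small ring stays out of the change, and the three-membered ring survives in a fused bicyclic product. At each transition state, the reacting atoms C3, N1, N7, C2 and C9 form a ring of five atoms.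

The fork lies in which end meets which ring carbon. Path 2 runs `CC[CH:3]=[N+:1]=[N-:7].C[C:9]1=[CH:2]C1>>CC[C@@H:3]1[N:1]=[N:7][C@H:2]2C[C@@:9]12C`, and path 1 leads to `CC[C@H:3]1[N:1]=[N:7][C@H:2]2C[C@:9]21C`. Both join C3 to the methyl-bearing C9 and N7 to C2. Path 4 leads to `CC[C@H:3]1[N:1]=[N:7][C@@:9]2(C)C[C@@H:2]12` and path 3 to `CC[C@@H:3]1[N:1]=[N:7][C@@:9]2(C)C[C@@H:2]12`. Both join C3 to C2 and N7 to the methyl-bearing C9. Within each pair, the two products differ in the configuration drawn at C3.

What do the four transition states look like, and how far have the new bonds come? For the progress of each bond, by bond order is meant the Wiberg bond order in the IAO basis, at B3LYP-D3(BJ)/def2-SVP.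

The optimised structure of path 2 has C3-C9 at 2.33 Å and N7-C2 at 2.38 Å at the transition state of path 2. C3-C9 has covered 27% of the way to its product bond order, and N7-C2 has covered 22% of the way to its product bond order.

Path 1 shows C3-C9 at 2.31 Å and N7-C2 at 2.41 Å at the transition state of path 1. C3-C9 has covered 27% of the way to its product bond order, and N7-C2 has covered 21% of the way to its product bond order.

On the other branch, path 4 shows C3-C2 at 2.31 Å and N7-C9 at 2.42 Å at the transition state of path 4. C3-C2 has covered 27% of the way to its product bond order, and N7-C9 has covered 20% of the way to its product bond order.

Path 3 has C3-C2 at 2.30 Å and N7-C9 at 2.43 Å at the transition state of path 3. C3-C2 has covered 27% of the way to its product bond order, and N7-C9 has covered 20% of the way to its product bond order.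

With these four saddle points side by side, the transition state is early in all four paths.

How high are the barriers from the common zero of the two separate molecules? For the energies, unless something else is named, an energy here is an electronic energy at ωB97M-V/def2-TZVP on geometries from B3LYP-D3(BJ)/def2-SVP in the gas phase, and a barrier is counted from the separated molecules. Across the fork, in rising order of the barrier in electronic energy above the separated molecules at ωB97M-V/def2-TZVP//B3LYP-D3(BJ)/def2-SVP in the gas phase: path 3, 9.4 kcal/mol, and path 4, 9.5 kcal/mol, and path 1, 10.0 kcal/mol, and path 2, 10.2 kcal/mol, about the same. The four paths span a range of 0.8 kcal/mol between the lowest and the highest value of the barrier in electronic energy above the separated molecules at ωB97M-V/def2-TZVP//B3LYP-D3(BJ)/def2-SVP in the gas phase in the series.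

Can a path be named? For the two paths that join C3 to C2, the barrier in electronic energy above the separated molecules at ωB97M-V/def2-TZVP//B3LYP-D3(BJ)/def2-SVP in the gas phase of path 4 and that of path 3 lie 0.1 kcal/mol apart, which counts as about the same. Path 3 and path 4 lie too close to name a winner. Across the fork, the barrier in electronic energy above the separated molecules at ωB97M-V/def2-TZVP//B3LYP-D3(BJ)/def2-SVP in the gas phase of path 1 and that of path 3 lie 0.6 kcal/mol apart, which counts as about the same. In the same way, the barrier in electronic energy above the separated molecules at ωB97M-V/def2-TZVP//B3LYP-D3(BJ)/def2-SVP in the gas phase of path 2 and that of path 3 lie 0.8 kcal/mol apart, which counts as about the same.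

What of the four products? For the two sides of each path, in rising order of the reaction energy in electronic energy between the separate, relaxed molecules of the two sides at ωB97M-V/def2-TZVP//B3LYP-D3(BJ)/def2-SVP in the gas phase: path 3, -66.9 kcal/mol, and path 4, -65.9 kcal/mol, about the same; path 1, -64.3 kcal/mol, and path 2, -64.3 kcal/mol, about the same.

Now the four barriers once again. The calculation gives a barrier on path 3 of 6.0 kcal/mol in electronic energy above the separated molecules at B3LYP-D3(BJ)/def2-SVP in the gas phase, beside a barrier on path 4 of 6.1 kcal/mol in electronic energy above the separated molecules at B3LYP-D3(BJ)/def2-SVP in the gas phase. With these stand a barrier on path 1 of 6.7 kcal/mol in electronic energy above the separated molecules at B3LYP-D3(BJ)/def2-SVP in the gas phase and a barrier on path 2 of 6.9 kcal/mol in electronic energy above the separated molecules at B3LYP-D3(BJ)/def2-SVP in the gas phase.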